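Notes to self on this step, as drawn: `O=C1CC[N+:8](=[CH2:1])[N-:4]1.COC[C:6](C)=[CH2:3]>>COC[C@:6]1(C)[CH2:1][N:8]2CCC(=O)[N:4]2[CH2:3]1`. To the forecaster, the iminium carbon C1 would be the electrophilic end of the dipole, and the anionic nitrogen N4 would be its nucleophilic end. As drawn, from left to right, this step is a 1,3-dipolar cycloaddition of an azomethine imine to an alkene. Partner A is `[CH2:1]=[N+:8]1CCC(=O)[N-:4]1`, which bears C1, N4 and N8, and partner B is `[CH2:3]=[C:6](C)COC`, which bears C3 and C6.

Reading the drawing: C1 is a methylene carbon double-bonded to the cationic N8, and N4 carries the formal negative charge next to the carbonyl carbon. N4 and N8 are neighbours in the ring of partner A, and two methylene carbons link N8 to that carbonyl carbon. In partner B, C6 carries a methyl group and a methoxymethyl group, and C3 is a bare methylene end. The oxygen of the methoxymethyl group takes no part in the bonds that change. C1-C6 and N4-C3 form in this step, and C6 ends up with four carbon neighbours.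

The forecaster argued that C1-C6 would stay long at the transition state, because C6 would carry both substituents and would be the less nucleophilic end of the alkene toward C1. The forecaster thought that N4 could approach the bare methylene C3 closely, so that N4-C3 should be the shorter of the two. The forecaster judged azomethine imines to be fairly reactive dipoles. It reasoned that the alkene would be unactivated and that the new quaternary centre would cost energy. The forecaster reasoned from these two points to a figure for the barrier above the complex of the two partners. The forecaster pictured both bonds still stretched at the transition state, with the new ring already organised and the dipole losing its planarity. It concluded that the transition state would lie midway between reactants and product, and that it should count as central.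

Now the calculation, item by item. This transition state has the exo shape, with methyl as the reference group, and the saddle point has a single imaginary frequency of 369i cm-1. Along the path the bonds change in one stage.

Start with the contact between the dipole carbon and the substituted alkene carbon, where the optimised structure has a C1-C6 distance of 2.17 Å at the transition state. The forecast of 2.35 Å for C1-C6 is 0.18 Å longer than the calculated value. For scale, the path finishes with a C1-C6 distance of 1.55 Å at the product end of the path.

The nitrogen-carbon contact on the other side of the new ring comes next, and the saddle point shows an N4-C3 distance of 2.21 Å at the transition state. The forecast of 2.10 Å for N4-C3 is 0.11 Å shorter than the calculated value and counts as a hit. The finished bond comes in with an N4-C3 distance of 1.44 Å at the product end of the path.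

Energy is the next item. The setting, unless another is named: electronic energy, B3LYP-D3(BJ)/def2-TZVP//B3LYP-D3(BJ)/def2-SVP, the gas phase, with a barrier measured from the complex of the two partners. The frontier orbitals of the two partners give one entry for these notes: the gap from the HOMO of partner B to the LUMO of partner A at B3LYP-D3(BJ)/def2-SVP, 5.4 eV, is smaller than the gap from the HOMO of partner A to the LUMO of partner B at B3LYP-D3(BJ)/def2-SVP, 6.4 eV. The cost of bending the partners into shape is the next entry. The electronic distortion energy of partner B at B3LYP-D3(BJ)/def2-SVP in the gas phase, 11.1 kcal/mol, is smaller than that of partner A, 14.2 kcal/mol. Then comes an electronic interaction energy of -17.2 kcal/mol between the two distorted partners at the transition state at B3LYP-D3(BJ)/def2-SVP in the gas phase. The 14.2 kcal/mol of electronic energy to distort partner A, the 11.1 kcal/mol of electronic energy to distort partner B and the electronic interaction energy of -17.2 kcal/mol between them add up to the barrier of 8.1 kcal/mol in electronic energy above the separated molecules at B3LYP-D3(BJ)/def2-SVP in the gas phase. The number to keep from all this is a barrier that comes to 19.6 kcal/mol in electronic energy above the complex of the two partners at B3LYP-D3(BJ)/def2-TZVP//B3LYP-D3(BJ)/def2-SVP in the gas phase. The blind forecast of 17.0 kcal/mol for the barrier in electronic energy above the complex of the two partners at B3LYP-D3(BJ)/def2-TZVP//B3LYP-D3(BJ)/def2-SVP in the gas phase lies 2.6 kcal/mol under the calculated value. The step as a whole comes with a -23.4 kcal/mol reaction energy in electronic energy between the minima at the two ends of the path at B3LYP-D3(BJ)/def2-TZVP//B3LYP-D3(BJ)/def2-SVP in the gas phase.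

One convention now: charges are IAO charges and bond orders are Wiberg bond orders in the IAO basis, at B3LYP-D3(BJ)/def2-SVP. How far along is the saddle point? The two new contacts carry a C1-C6 bond order of 0.39 at the transition state and an N4-C3 bond order of 0.33. The two bonds drawn double in the partners carry a C1-N8 bond order of 1.36 and a C6-C3 bond order of 1.47. C1-C6 has covered 40% of the way to its product bond order, and N4-C3 has covered 33% of the way to its product bond order. On average the two forming bonds stand at 37% of their change in bond order, with a synchronicity of 0.91 at the transition state. The blind forecast that the transition state would be central does not hold: the transition state is early. On the same geometries the more reliable ωB97M-V/def2-TZVP gives this step a barrier of 19.9 kcal/mol above the complex of the two partners and a reaction energy of -34.6 kcal/mol.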